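`O=[c:2]1[o:1][c:7](-c2cccc(Cl)c2)[n:8][n:5]1C1CC1`

Right, what is on the page? I see a five-membered ring made of C2, O1, C7, N8 and N5. C2 carries the carbonyl oxygen outside the ring and sits between O1 and N5. C7 sits between O1 and N8 and carries a phenyl ring with a chlorine in the meta position. N5 sits next to C2 and N8 and carries a cyclopropyl group. N8 has only its two ring neighbours. That is the whole inventory, and I fix it before I go on.

The step as drawn is `O=[c:2]1[o:1][c:7](-c2cccc(Cl)c2)[n:8][n:5]1C1CC1>>O=[C:2]=[O:1].Clc1cccc([C:7]#[N+:8][N-:5]C2CC2)c1`.

As drawn, from left to right, this step is a loss of carbon dioxide from a 1,3,4-oxadiazol-2(3H)-one to a nitrile imine.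

I read the change straight off the drawing. Two bonds break: C7-O1 and N5-C2. C2 and O1 leave with the carbonyl oxygen as carbon dioxide. C7, N8 and N5 stay behind as an open chain, with the aryl group at one end and the cyclopropyl group at the other.

Now the forecast from these structures alone. The forecaster reasoned that the conjugated ring with its carbonyl would start low in energy. It reasoned that carbon dioxide would be a stable fragment to release, and it expected the nitrile imine to be a high-energy dipole. The forecaster concluded that the products would lie above the reactant. The forecaster thought the aryl group and the cyclopropyl group would each ease the barrier somewhat. It expected the dismantling of the ring to remain the main cost of the climb.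

Now I need actual heights, and I fix the convention first: here the level is ωB97M-V/def2-TZVP//B3LYP-D3(BJ)/def2-SVP in the gas phase, energies are told in electronic energy and a barrier is measured from the reactant at its lowest located minimum, save where something else is named. I take the climb to the saddle point. The calculation finds a 62.4 kcal/mol barrier in electronic energy above the reactant at its lowest located minimum at ωB97M-V/def2-TZVP//B3LYP-D3(BJ)/def2-SVP in the gas phase.

The blind forecast of 38.0 kcal/mol for the barrier in electronic energy above the reactant at its lowest located minimum at ωB97M-V/def2-TZVP//B3LYP-D3(BJ)/def2-SVP in the gas phase came out 24.4 kcal/mol too low.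

Where does the count start? This path has a minimum at its reactant end, and counting from there I get a 62.4 kcal/mol barrier in electronic energy above the minimum at the reactant end of the path at ωB97M-V/def2-TZVP//B3LYP-D3(BJ)/def2-SVP in the gas phase.

Next I keep the geometries and change the method. One set of structures, the saddle point and the minima on both sides as optimised at B3LYP-D3(BJ)/def2-SVP, gives a barrier in electronic energy above the reactant at its lowest located minimum in the gas phase of 55.7 kcal/mol at B3LYP-D3(BJ)/def2-SVP, 52.8 kcal/mol at B3LYP-D3(BJ)/def2-TZVP, 61.0 kcal/mol at M06-2X/def2-TZVP, 61.9 kcal/mol at PBE0-D3(BJ)/def2-SVP and 62.4 kcal/mol at ωB97M-V/def2-TZVP. I go through the shifts one at a time. With B3LYP-D3(BJ)/def2-SVP as the reference, B3LYP-D3(BJ)/def2-TZVP//B3LYP-D3(BJ)/def2-SVP gives a barrier, counted from the reactant at its lowest located minimum, that is 2.9 kcal/mol lower, in electronic energy in the gas phase. For the second method, with B3LYP-D3(BJ)/def2-SVP as the reference, M06-2X/def2-TZVP//B3LYP-D3(BJ)/def2-SVP gives a barrier, counted from the reactant at its lowest located minimum, that is 5.3 kcal/mol higher, in electronic energy in the gas phase. For the third, with B3LYP-D3(BJ)/def2-SVP as the reference, PBE0-D3(BJ)/def2-SVP//B3LYP-D3(BJ)/def2-SVP gives a barrier, counted from the reactant at its lowest located minimum, that is 6.2 kcal/mol higher, in electronic energy in the gas phase.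

Where does the step lead? The path shows a reaction energy of 47.6 kcal/mol in electronic energy between the minima at the two ends of the path at ωB97M-V/def2-TZVP//B3LYP-D3(BJ)/def2-SVP in the gas phase. The geometry's own method gives a reaction energy of 41.4 kcal/mol in electronic energy between the minima at the two ends of the path at B3LYP-D3(BJ)/def2-SVP in the gas phase. The separated sides give a reaction energy of 51.6 kcal/mol in electronic energy between the separate, relaxed molecules of the two sides at ωB97M-V/def2-TZVP//B3LYP-D3(BJ)/def2-SVP in the gas phase.

The blind forecast of 20.0 kcal/mol for the reaction energy in electronic energy between the separate, relaxed molecules of the two sides at ωB97M-V/def2-TZVP//B3LYP-D3(BJ)/def2-SVP in the gas phase came out 31.6 kcal/mol too low.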